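Which bonds change in this step, and how far apart do two kinds of calculation put its barrier?

In `O/[N:3]=[CH:4]/[N:6]1C[CH2:2]1>>O[N:3]1[CH:4]=[N:6]C[CH2:2]1`, the bond to make is C2-N3 and the bond to break is C2-N6. The steps classed with this one are steps that start from one molecule, taken from two public data sets and computed anew; they share one pattern of bonds with it: a carbon-nitrogen bond forms, a carbon-nitrogen bond breaks, a carbon-nitrogen single bond becomes a double bond and a carbon-nitrogen double bond becomes a single bond. Membership goes by the changing bonds and by which of them share an atom, not by what else the molecule bears; the largest member has 9 non-hydrogen atoms.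

The reactant is one neutral molecule with a three-membered ring made of N6, C2 and an unlabelled methylene carbon. C2 is a methylene carbon too, bonded to N6 and to its neighbour in the ring, and it bears two hydrogens. N6 has no hydrogen: its third bond runs out of the ring to C4. C4 bears one hydrogen and is double-bonded to N3, and N3 carries a hydroxyl group. In the same step C2-N6 breaks and C2-N3 forms, C4-N6 rises to a double bond, and N3-C4 drops to a single bond. At the saddle point the reacting atoms C2, N3, C4 and N6 form a ring of four atoms. The product is a five-membered ring, closed by the new bond C2-N3: N3 now bears the hydroxyl group, C4 and C2, while N6 bears C4 and the unlabelled methylene carbon.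

Electronic energies in the gas phase, barriers from the minimum at the reactant end of the path; both levels on geometries from B3LYP-D3(BJ)/def2-SVP. 45.6 kcal/mol at B3LYP-D3(BJ)/def2-SVP, 51.2 kcal/mol at ωB97M-V/def2-TZVP: this step's barrier moves by +5.6 kcal/mol between the two. For that change the class's median is -0.6 kcal/mol over 83 steps computed alike; eight of ten lie between -2.2 kcal/mol and +4.5 kcal/mol; this step lies over the upper end of that span. The class moves by -0.6 kcal/mol in the median, by less than its allowance; on a single step the median may help or not; for a next step computed alike expect the barrier at ωB97M-V/def2-TZVP within 5.1 kcal/mol of its barrier at B3LYP-D3(BJ)/def2-SVP plus the class's median: eight of ten or more of the counted steps lay inside. If nothing is added, this step's barrier at B3LYP-D3(BJ)/def2-SVP is 5.6 kcal/mol off the one at ωB97M-V/def2-TZVP; once the median is added the distance is 6.2 kcal/mol (the sum: 45.0 kcal/mol): outside the allowance; for this one step adding the median widens the miss. This step is itself among the 83 steps counted.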